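What happens to the bonds in this step, `N#Cc1ccc([C@H:8]2[CH:4]=[CH:6][CH2:10][CH:1]=[CH:3]2)cc1>>N#Cc1ccc(-[c:8]2[cH:4][cH:6][cH:10][cH:1][cH:3]2)cc1.[H][H]`, atom by atom?

Three drawn bonds change outright: H8-H10 is new on the product side, and H8-C8 and C10-H10 are gone. As drawn, from left to right, this step is a loss of dihydrogen from a cyclohexa-1,4-diene to an arene. The reactant holds a six-membered ring with the atoms C8, C4, C6, C10, C1 and C3 in that order, and its double bonds are C4-C6 and C1-C3. C8 and C10, the two reacting carbons, stand opposite each other in this ring. C8 bears H8 and a benzene ring with a cyano group at its para position. C10 bears H10 and a second hydrogen. Two molecules stand on the product side. One is dihydrogen, made of H8 and H10, each of which has left its carbon. The other is a biaryl: the ring of C8 is now a benzene ring, joined through C8 to the cyano-bearing ring. C8-C4, C8-C3, C6-C10 and C10-C1, single in the reactant, gain double-bond character, and C4-C6 and C1-C3, double in the reactant, are now bonds of that benzene ring.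

By reaction energy is meant the difference between the separate, relaxed molecules of the two sides; all energies are electronic energies in the gas phase; the two levels differ in how the energy is computed, not in the structures: the geometries are those of B3LYP-D3(BJ)/def2-SVP. The reaction energy of this step is -5.1 kcal/mol at B3LYP-D3(BJ)/def2-SVP, -1.5 kcal/mol at ωB97M-V/def2-TZVP; the shift is +3.6 kcal/mol. Among the 117 steps counted for this class, the median shift is +2.7 kcal/mol and eight of ten fall between +2.3 kcal/mol and +3.5 kcal/mol; this step, one of those counted, lies over that span. As to a further step of the class, add 2.7 kcal/mol to the value at B3LYP-D3(BJ)/def2-SVP, and the result estimates that step's reaction energy at ωB97M-V/def2-TZVP, give or take 0.8 kcal/mol, as far as that span reaches from the median; that margin is on the change of level alone. On this step: -5.1 kcal/mol plus 2.7 kcal/mol gives -2.4 kcal/mol; the value computed at ωB97M-V/def2-TZVP is -1.5 kcal/mol, a gap of 0.9 kcal/mol, outside the margin.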